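Here is the structure you are reading: `c1[c:4](cc(-c2c(Cl)cc(F)cc2)c2CNC(=O)N(c3c(cccc3Cl)Cl)c12)[CH:1]1[CH2:5][CH2:8][N:6]([CH2:3][CH2:7]1)[C@@H:2](C1CC1)C`. Start at the methyl group on C2. C2 also carries a cyclopropyl ring and is bonded to N6, which takes you into the moving part, the saturated ring of N6, C3, C7, C1, C5 and C8. Across that ring from N6, C1 is bonded to C4, an atom of a benzene ring fused to a cyclic urea. That core carries a chlorofluorophenyl group and, on a urea nitrogen, a dichlorophenyl group. The motion is a piperidine ring leaving its chair. Which chair do you start from? The chair is the one in which C4 on C1 is equatorial and C2 on N6 is equatorial. What stands at the two ends of the path? A chair lies at the start and a twist-boat at the end. The source of both energies and geometries is OrbMol v2 (a neural network potential).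

A forecaster saw only this drawing and the motion. It took as its baseline the familiar cost of taking a saturated amine ring from chair to twist-boat, through a half-chair-like barrier with several torsions eclipsed at once and into a shallow intermediate. It reasoned that nitrogen softened the path, with fewer eclipsing pairs around N6 and the freedom to flatten and invert on the way. It judged that the bulk of the aryl core sat far from the moving atoms and merely rode along, and that the twist form let both substituents stay roughly pseudo-equatorial, though the aryl group at C1 added some eclipsing with C7 and C5 near the barrier. It also thought that the branched group on N6, gauche to C3 and C8 in the chair, shed a little crowding in the twist form and rotated to adapt, offsetting part of that aryl penalty. It therefore placed both energies near or slightly below those of the parent carbocycle.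

Now the calculation. Gas-phase electronic energy is meant, measured from the starting minimum. What must the ring cross? It crosses a saddle point 13.1 kcal/mol above the start. The path started from one starting conformer. On the barrier the forecaster said 10.0 kcal/mol, which is 3.1 kcal/mol too low. And where does the path end? Counted from the start, the final form is 9.0 kcal/mol higher. The forecast of 5.2 kcal/mol for end minus start was 3.8 kcal/mol too low. The potential approximates ωB97M-V in def2-TZVPD. The path also holds 4.1 kcal/mol for the reverse step. What does the ring do along the way? At the transition state the total pucker of the ring comes to 0.58 Å; it is 0.59 Å in the chair and 0.76 Å in the twist-boat. And what happens at N6? The sum of the three bond angles at N6 is about 340° in the chair, 349° in the transition state and about 350° in the twist-boat. This is the first leg of a ring inversion; the way on to the other chair was not computed.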